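Bonds first, straight off the step: `Cc1cc(C)n2nc(SCc3cc[c:1]([I:4])cc3)nc2n1.[Cu:3]<-1(<-[n]2ccc(cc2-c2[n]1ccc(c2)C(C)(C)C)C(C)(C)C)[N:2]1C(=O)CCC1>>[Cu:3]<-1(<-[n]2ccc(cc2-c2[n]1ccc(C(C)(C)C)c2)C(C)(C)C)([N:2]1CCCC1=O)([c:1]1ccc(cc1)CSc1nn2c(cc(nc2n1)C)C)[I:4]`. By the drawing, Cu3-C1 and Cu3-I4 form, and C1-I4 breaks. The drawing shows an oxidative addition of an aryl halide to a neutral copper complex. On the aryl ring, C1 carries I4, and a methylene group on the same ring leads through a sulfur atom to a fused ring system with methyl groups on it. Both energies and geometries were produced by the neural network potential OrbMol v2. Now the metal. In the starting complex Cu3 bears di-tert-butylbipyridine and a deprotonated pyrrolidinone. N2 sits in a five-membered ring, bonded to a carbonyl carbon, and each pyridine ring of the bipyridine carries a tert-butyl group. In the end structure, Cu3 carries the bipyridine, N2, C1 and I4 all at once.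

The drawing leaves a few things open. Are the partners together or apart when the count begins? The two drawn molecules lie together as a single complex at the start. The aryl halide is not yet bound to Cu3 at the start, and its approach is part of the climb. Which spin state do the calculated points use? All three points were computed with paired spins, as a singlet.

What happens to the geometry along the path, starting with the bond that breaks? C1-I4 passes from 2.09 Å through 2.40 Å at the saddle to 3.06 Å. Cu3-C1 is 2.08 Å at the transition state and 1.91 Å in the second minimum, and Cu3-I4 is 2.50 Å at the transition state and 2.48 Å in the second minimum. Cu3-N2 is 1.98 Å at the saddle point and 1.92 Å in the second minimum. The angle C1-Cu3-I4 runs from 62° in the transition structure to 87° in the second minimum, while the angle N2-Cu3-C1 is 92° in the transition structure and 82° in the second minimum.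

How tall is the climb, and where does the second minimum end up? OrbMol v2 approximates ωB97M-V/def2-TZVPD; a small network taught at that level on like steps corrected its electronic energies. The electronic energies hold no zero-point energy. Gas-phase electronic energy is meant, measured from the starting minimum. The path passes through a saddle point 22.7 kcal/mol above the start. The barrier starts from a single arrangement and conformer of the partners, and a lower one is not ruled out. The second minimum sits 18.8 kcal/mol above the first, leaving a return barrier of 3.9 kcal/mol. One nitrogen of the chelating ligand is held only loosely by copper once this step has ended.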